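Which bonds have to be made and broken in `O=[C:7]([CH:5]=[N+:1]=[N-:2])[CH2:6]C1CCCC1>>[N:2]#[N:1].O=[C:7]=[CH:5][CH2:6]C1CCCC1`? C6-C5 has to form, and C6-C7 and C5-N1 have to break. As drawn, from left to right, this step is a Wolff rearrangement. What do you have on the left? One molecule, a diazo ketone. C7 is its carbonyl carbon, bonded to the oxygen, to C5 and to C6. C5 carries one hydrogen and the diazo group, in which N1 bears the positive formal charge and N2 the negative one. C6 is a methylene carbon, and its remaining bond goes to a cyclopentane ring of five carbons. And on the right? Two molecules, dinitrogen and a ketene. Where does C6 go? It passes from C7 to C5, and it takes the ring with it. What becomes of N1? It leaves C5, and N1-N2, drawn double on the left, is drawn triple in the dinitrogen. C7-C5 rises to a double bond, which gives C7 a double bond on each side in the ketene. As its zero a barrier has the reactant at its lowest located minimum; all barriers rest on electronic energies from B3LYP-D3(BJ)/def2-SVP; no structure was relaxed in a solvent model: each such model acts on the gas-phase geometries as they are. This step has a barrier of 42.7 kcal/mol in a conductor-like polarizable continuum model of acetonitrile and one of 43.4 kcal/mol in the SMD (solvation model based on density) continuum model of acetonitrile, and the shift is +0.7 kcal/mol. With 110 steps of this class counted, the median shift of the barrier is +0.6 kcal/mol; eight of ten lie between +0.3 kcal/mol and +0.8 kcal/mol; this step is one of the counted; it lies within that span. Where a further step of this class comes in, the class's rule gives that step's barrier in the SMD model of acetonitrile as the one in the conductor-like model of acetonitrile plus 0.6 kcal/mol; the margin on that is 0.3 kcal/mol, the farthest that the span runs from its median; the margin tells how well the one model's barrier can stand in for the other's, nothing on either model's accuracy. For the step at hand, 42.7 kcal/mol plus 0.6 kcal/mol gives 43.3 kcal/mol; the calculation in the SMD model of acetonitrile gives 43.4 kcal/mol; the two lie 0.1 kcal/mol apart, inside the margin; had nothing been added, 0.7 kcal/mol would lie between the two. On the same geometries the more reliable ωB97M-V/def2-TZVP puts this step's gas-phase barrier 10.2 kcal/mol lower than B3LYP-D3(BJ)/def2-SVP does.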